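The forecaster saw the two structures, the bonds that change, the level, the medium and the question put to it, and it saw no number of the calculation. The discussion therefore starts from the reaction as drawn: `CC(C)/[CH:5]=[S+:6]/[O-:2].Fc1c(F)c(F)c([CH:7]=[CH2:8])c(F)c1F>>CC(C)[C@H:5]1[S:6][O:2][C@H:7](c2c(F)c(F)c(F)c(F)c2F)[CH2:8]1`. As drawn, from left to right, this step is a 1,3-dipolar cycloaddition of a sulfine (a thiocarbonyl oxide) to an alkene. Partner A is `CC(C)/[CH:5]=[S+:6]/[O-:2]`, which bears O2, C5 and S6, and partner B is `[CH2:8]=[CH:7]c1c(F)c(F)c(F)c(F)c1F`, which bears C7 and C8.

In partner A, C5 bears the isopropyl group and a hydrogen, and it is doubly bonded to S6, which carries O2. In partner B, C7 bears the pentafluorophenyl ring and C8 is the methylene end of the vinyl group. Two bonds form, C5-C8 and O2-C7, and the drawn product has a five-membered ring made of C5, S6, O2, C7 and C8. C5-S6 drops to a single bond, and C8-C7 drops to a single bond as well. The drawings themselves give neither a distance nor an energy.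

The forecaster reasoned that the push would come from the sulfine side, with negative charge on O2 and with C5 as the nucleophilic end of the dipole. It reasoned that the pentafluorophenyl ring would pull electron density out of the vinyl group and leave C8 as the electrophilic end. The forecaster concluded that C5-C8 would be the first and most advanced contact. It expected O2 to close onto C7 later, and it thought that C7 could carry developing positive or radical character next to the ring. C5-C8 should be clearly the shorter of the two distances at the transition state, and the forecaster guessed a figure for each. The forecaster judged sulfines to be only moderately reactive dipoles and the alkene to be unactivated apart from induction from the fluorinated ring. It inferred a figure for the barrier from those two judgments. The forecaster pictured the bonds as partly formed and the ring as partly closed, and it concluded that the transition state would be central.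

The calculation now takes over, and geometry comes before energy. The ring that the partners close has C5-C8 measuring 1.54 Å at the product end of the path and O2-C7 measuring 1.43 Å. Those lengths are the reference for the saddle point, which is the exo one, and its reacting atoms form a ring of five atoms. The optimised structure has C5-C8 measuring 2.09 Å at the transition state. The forecast of 2.20 Å for C5-C8 came out 0.11 Å too long, which counts as a hit. The other forming bond shows O2-C7 measuring 2.35 Å. The forecast of 2.45 Å for O2-C7 came out 0.10 Å too long, which counts as a hit.

Lengths are one view of the structure, and bond orders are another. The bond orders are of Wiberg's kind, in the IAO basis and the charges are IAO charges, at B3LYP-D3(BJ)/def2-SVP. On that scale the forming bonds show a bond order of 0.46 for C5-C8 at the transition state and a bond order of 0.24 for O2-C7. The bonds inside the partners stand at a bond order of 1.27 for C5-S6, a bond order of 1.46 for C8-C7 and a bond order of 1.17 for S6-O2. C5-C8 stands at 46% of its change in bond order, and O2-C7 stands at 25% of its change in bond order. The two forming bonds have made 36% of their change in bond order on average, with a synchronicity of 0.72 at the transition state. The blind forecast that the transition state would be central does not hold: the saddle point is early.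

The sequence along the path is a separate question. Along the path the bonds change in one stage, and along the path C5-C8 changes before O2-C7. Charge moves between the partners as well. Partner A has taken up 0.06 e of charge at the transition state, and partner B has given up 0.06 e of charge at the transition state. By these charges, the forecaster's guess that the push would come from the sulfine side does not hold.

What remains is the energy of the step. Unless something else is named, an energy here is an enthalpy at ωB97M-V/def2-TZVP on geometries from B3LYP-D3(BJ)/def2-SVP in the gas phase, and a barrier is counted from the complex of the two partners. Partner A has the HOMO of partner A at -6.7 eV at B3LYP-D3(BJ)/def2-SVP and the LUMO of partner A at -1.9 eV at B3LYP-D3(BJ)/def2-SVP. Partner B has the HOMO of partner B at -6.9 eV at B3LYP-D3(BJ)/def2-SVP and the LUMO of partner B at -1.8 eV at B3LYP-D3(BJ)/def2-SVP. The gap from the HOMO of partner A to the LUMO of partner B at B3LYP-D3(BJ)/def2-SVP, 4.8 eV, and the gap from the HOMO of partner B to the LUMO of partner A at B3LYP-D3(BJ)/def2-SVP, 5.0 eV, are about the same. The step itself comes to a reaction energy of -24.7 kcal/mol in enthalpy between the minima at the two ends of the path at ωB97M-V/def2-TZVP//B3LYP-D3(BJ)/def2-SVP in the gas phase. The height of the saddle point closes the account, level by level. The barrier in enthalpy above the complex of the two partners in the gas phase, always with the saddle point and the minima on both sides as optimised at B3LYP-D3(BJ)/def2-SVP, comes to 14.8 kcal/mol at B3LYP-D3(BJ)/def2-SVP, 14.3 kcal/mol at B3LYP/6-31G(d), 17.0 kcal/mol at PBE0-D3(BJ)/def2-TZVP, 18.0 kcal/mol at ωB97X-D/def2-SVP and 22.5 kcal/mol at ωB97M-V/def2-TZVP. The blind forecast of 16.0 kcal/mol for the barrier in enthalpy above the complex of the two partners at ωB97M-V/def2-TZVP//B3LYP-D3(BJ)/def2-SVP in the gas phase came out 6.5 kcal/mol too low.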